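How high is the barrier when this nitrile oxide adds across the carbon-carbon double bond of this aldehyde, and how far does that number differ from one setting to another?

Good question, and we can begin with the drawings alone. Take the first partner, `CC(C)[C:5]#[N+:9][O-:2]`. An isopropyl group sits on C5, and C5 is triply bonded to N9. N9 carries the formal positive charge, and O2, attached to N9, carries the formal negative charge. That gives you a chain of three atoms with C5 and O2 at its ends.

Now the second partner, `CC/[CH:7]=[CH:3]/C=O`. An ethyl group sits on C7, a formyl group sits on C3, and C7 and C3 share a double bond. So you have two ends here as well, each with its own group.

Which end meets which? The product tells you: `CC[C@H:7]1[O:2][N:9]=[C:5](C(C)C)[C@@H:3]1C=O`. There C5 is joined to C3, the carbon that bears the formyl group, and O2 is joined to C7, the carbon that bears the ethyl group. So two bonds form, C5-C3 and O2-C7, and a five-membered ring closes through C7, O2, N9, C5 and C3. Follow that ring around and you find a double bond from N9 to C5, a single bond from N9 to O2, and a single bond from C3 to C7. The isopropyl group is still on C5, the formyl group on C3 and the ethyl group on C7. C3 and C7 each keep one hydrogen, and both are drawn as stereocentres. The product carries no formal charge.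

This is one reaction step with one saddle point. At that saddle point C5, C3, C7, O2 and N9 form a ring of five atoms, and in the optimised structure the carbonyl of the formyl group is s-trans to the reacting C3-C7 double bond. How high does that saddle point stand above the complex of the two partners?

Each number in a solvent rests on single points at the gas-phase geometries, in electronic energy at B3LYP-D3(BJ)/def2-SVP, and is set against the gas phase; the barrier is counted from the complex of the two partners; up to 0.5 kcal/mol counts as about the same.

The calculation finds a barrier of 13.9 kcal/mol in the gas phase.

With the conductor-like model, acetonitrile raises the barrier by 0.3 kcal/mol; toluene raises it by 0.2 kcal/mol: both count as about the same as in the gas phase.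

With SMD, acetonitrile raises the barrier by 0.4 kcal/mol; toluene raises it by 0.6 kcal/mol: the first counts as about the same as in the gas phase.

The conductor-like model and SMD lie within 0.5 kcal/mol of each other in the barrier, for each solvent.

The charges are IAO charges.

The labelled atoms are C5 and N9 of the triple bond, O2 on N9, and C3 and C7 of the double bond; at them C5-C3 and O2-C7 form, C5-N9 drops to a double bond and C3-C7 drops to a single bond.

Signs aside, the labelled atoms bear 0.11 e less charge at the transition state than at the reactant end of the path.

Of every 100 steps computed alike whose labelled atoms bear over 0.10 e less charge, signs aside, at the transition state, acetonitrile in the conductor-like model lowers the barrier in 31, leaves it about the same in 36 and raises it in 33: this step is one of the 36 with about the same barrier; in SMD acetonitrile leaves this step's barrier about the same.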